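Start with the drawing: `[CH:2]#[N+:7][S-:9].Fc1cc(F)cc([C:1]#[N:4])c1>>Fc1cc(F)cc(-[c:1]2[s:9][n:7][cH:2][n:4]2)c1`. C2 carries one hydrogen and is joined through N7 to S9. N7 bears the positive formal charge and S9 the negative one. On the other molecule, C1 is the carbon of the cyano group, and it sits on a benzene ring with two fluorine atoms, each meta to it. Which bonds must form? C2-N4 and S9-C1 are the two new bonds. The product as drawn has a five-membered ring bearing that same aryl group.

The step drawn here, read from left to right, is a 1,3-dipolar cycloaddition of a nitrile sulfide to a cyano group.

So how high is the barrier of this step? Is there one number for it? And how far does that number move as you change what you count, and how you compute it?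

Energies are given in electronic energy at ωB97M-V/def2-TZVP//B3LYP-D3(BJ)/def2-SVP in the gas phase and a barrier is counted from the separated molecules, unless something else is named. For this saddle point, the calculation gives an 8.2 kcal/mol barrier at ωB97M-V/def2-TZVP//B3LYP-D3(BJ)/def2-SVP in the gas phase, in electronic energy, above the separated molecules. Now walk along the kinds of energy. Your next stop is a 9.5 kcal/mol barrier at ωB97M-V/def2-TZVP//B3LYP-D3(BJ)/def2-SVP in the gas phase, in electronic energy with zero-point energy, above the separated molecules.

The enthalpy of activation is the enthalpy of the saddle point minus that of the separated molecules. Here you find an 8.8 kcal/mol barrier at ωB97M-V/def2-TZVP//B3LYP-D3(BJ)/def2-SVP in the gas phase, in enthalpy, above the separated molecules. Next comes a 19.5 kcal/mol barrier at ωB97M-V/def2-TZVP//B3LYP-D3(BJ)/def2-SVP in the gas phase, in free energy (harmonic, 1 atm), above the separated molecules. Change the standard state and you read a 17.6 kcal/mol barrier at ωB97M-V/def2-TZVP//B3LYP-D3(BJ)/def2-SVP in the gas phase, in free energy (harmonic, 1 M), above the separated molecules. What about the low modes? Their treatment gives a 20.5 kcal/mol barrier at ωB97M-V/def2-TZVP//B3LYP-D3(BJ)/def2-SVP in the gas phase, in free energy (low modes after Grimme, 1 atm), above the separated molecules. With the other standard state, you have an 18.6 kcal/mol barrier at ωB97M-V/def2-TZVP//B3LYP-D3(BJ)/def2-SVP in the gas phase, in free energy (low modes after Grimme, 1 M), above the separated molecules.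

Now keep the geometries and vary the method. With the saddle point and the minima on both sides kept as optimised at B3LYP-D3(BJ)/def2-SVP, the barrier in electronic energy above the separated molecules in the gas phase comes to 4.4 kcal/mol at B3LYP-D3(BJ)/def2-SVP, 6.8 kcal/mol at B3LYP-D3(BJ)/def2-TZVP, 10.4 kcal/mol at ωB97X-D/def2-TZVP and 8.2 kcal/mol at ωB97M-V/def2-TZVP. What is each shift? With B3LYP-D3(BJ)/def2-SVP as the reference, B3LYP-D3(BJ)/def2-TZVP//B3LYP-D3(BJ)/def2-SVP gives a barrier, counted from the separated molecules, that is 2.4 kcal/mol higher, in electronic energy in the gas phase. Likewise, with B3LYP-D3(BJ)/def2-SVP as the reference, ωB97X-D/def2-TZVP//B3LYP-D3(BJ)/def2-SVP gives a barrier, counted from the separated molecules, that is 6.0 kcal/mol higher, in electronic energy in the gas phase.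

Last come the surroundings, with two continuum models for each of two solvents. For the first solvent, going from the gas phase to a conductor-like polarizable continuum model of acetonitrile at B3LYP-D3(BJ)/def2-SVP, in electronic energy, raises the barrier, counted from the separated molecules, by 4.7 kcal/mol. With its second model, going from the gas phase to the SMD (solvation model based on density) continuum model of acetonitrile at B3LYP-D3(BJ)/def2-SVP, in electronic energy, raises the barrier, counted from the separated molecules, by 4.5 kcal/mol. The other solvent is next, and going from the gas phase to a conductor-like polarizable continuum model of toluene at B3LYP-D3(BJ)/def2-SVP, in electronic energy, raises the barrier, counted from the separated molecules, by 2.4 kcal/mol. Under its second model, going from the gas phase to the SMD (solvation model based on density) continuum model of toluene at B3LYP-D3(BJ)/def2-SVP, in electronic energy, raises the barrier, counted from the separated molecules, by 2.3 kcal/mol.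

Where does the step lead? The step has a -49.5 kcal/mol reaction energy at B3LYP-D3(BJ)/def2-SVP in the gas phase, in electronic energy, between the minima at the two ends of the path. The same step has a -54.9 kcal/mol reaction energy at ωB97M-V/def2-TZVP//B3LYP-D3(BJ)/def2-SVP in the gas phase, in electronic energy, between the minima at the two ends of the path.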